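`COC(=O)[C:8](C)=[N+:6]=[N-:7].C[C:5]#[C:9]Br>>COC(=O)[C@@:8]1(C)[N:6]=[N:7][C:5](C)=[C:9]1Br`

`CC[C:8](C)=[N+:6]=[N-:7].C[C:5]#[C:9]Br>>CC[C@@:8]1(C)[N:6]=[N:7][C:5](C)=[C:9]1Br`

Read from left to right, both reactions drawn here are of one class: each is a 1,3-dipolar cycloaddition of a diazo compound to an alkyne.

The methoxycarbonyl member and the ethyl member differ in one group, and that group stands directly on C8: a methoxycarbonyl group, bound through its carbonyl carbon, in the methoxycarbonyl member, and an ethyl group, bound through its methylene carbon, in the ethyl member. The rest of the two drawings is identical. Each diazo compound has C8 as its diazo carbon, carrying a methyl group beside the changed group, with N6 as the central nitrogen and N7 as the terminal one. The partner in both members is one and the same alkyne, a three-carbon chain with a methyl group on C5 and a bromine atom on C9. Two new bonds form in each reaction, C8-C9 and N7-C5. C8, the atom bearing the changed group, is thus itself a reacting atom. No bond breaks outright: C8-N6 drops to a single bond, and C9-C5 drops to a double bond. Each product is a five-membered ring of C8, N6, N7, C5 and C9, with a double bond between N6 and N7 and another between C5 and C9. C8 in that ring has four single bonds and holds the methyl group and the changed group.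

The level B3LYP-D3(BJ)/def2-SVP and the gas phase hold for every barrier here; the zero of both barriers is the separated molecules; both kinds of energy rest on the geometries computed at B3LYP-D3(BJ)/def2-SVP, and the harmonic frequencies are computed there too; a gap is called only where it is larger than 1.0 kcal/mol; a zero-point-corrected energy holds the electronic energy and the zero-point energy of the harmonic vibrations.

The methoxycarbonyl member's barrier stands at 13.7 kcal/mol and the ethyl member's at 6.4 kcal/mol in electronic energy: the ethyl member has the lower one, by 7.3 kcal/mol.

In the zero-point-corrected energy one finds a barrier of 14.4 kcal/mol for the methoxycarbonyl member and of 7.4 kcal/mol for the ethyl member; between the two lies a gap of 7.0 kcal/mol, the ethyl member being the lower.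

From electronic energy to the zero-point-corrected energy the methoxycarbonyl member's barrier moves by +0.7 kcal/mol and the ethyl member's by +1.0 kcal/mol: the gap (the ethyl member's barrier less the methoxycarbonyl member's) goes from -7.3 kcal/mol to -7.0 kcal/mol and so moves by 0.3 kcal/mol.

Taking the counted pairs of the class together, 327 pairs of 313 reactions, barriers move by 1.1 kcal/mol in the median, gaps by 0.2 kcal/mol, each taken without its sign; in eight of ten pairs the gap moves by 0.3 kcal/mol at most; 226 of the pairs have a gap that is called in electronic energy: in the zero-point-corrected energy the order is kept in 219 of these, turned round in none and too close to call in 7; this pair is among those counted.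

If a further pair of this class is in question, carry the gap over from electronic energy to the zero-point-corrected energy unchanged and allow 0.3 kcal/mol, which covers eight cases of ten; a single barrier is another matter: its median move, 1.1 kcal/mol, is at least twice the gap's, 0.2 kcal/mol; what is counted is how the change of the kind of energy carries through a pair, not the error of the harmonic treatment.

Worked on this pair: a move of 0.3 kcal/mol, within the 0.3 kcal/mol that eight of ten keep; and the order stands: the lower barrier is the ethyl member's in electronic energy and in the zero-point-corrected energy.

How often such an estimate holds was counted on some computed cases of the class; for further cases it may hold less often.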